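Start with the drawings. The diene `CO/[CH:7]=[CH:1]/[CH:8]=[CH:3]/C` carries a methoxy group on C7 and a methyl group on C3, the two ends of the chain, with C1 and C8 between them. The aldehyde `C[CH:6]=[O:9]` has a methyl group on C6, and O9 is the carbonyl oxygen on C6. Each end of the diene bears a group, and the carbonyl carbon bears one as well.

Four paths start from these two molecules, and each closes a ring with two new bonds. On paths 4 and 3, C7-C6 forms and C3-O9 forms: `CO/[CH:7]=[CH:1]/[CH:8]=[CH:3]/C.C[CH:6]=[O:9]>>CO[C@@H:7]1[CH:1]=[CH:8][C@H:3](C)[O:9][C@H:6]1C`. On paths 2 and 1 the pairing is swapped, and C3-C6 forms and C7-O9 forms: `CO/[CH:7]=[CH:1]/[CH:8]=[CH:3]/C.C[CH:6]=[O:9]>>CO[C@@H:7]1[CH:1]=[CH:8][C@H:3](C)[C@H:6](C)[O:9]1`. On every path C1-C8 rises to a double bond, and C7-C1, C8-C3 and C6-O9 each drop to a single bond. The reacting atoms form a ring of six atoms at each transition state. Path 4 is exo and path 3 endo; path 2 is exo and path 1 endo.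

The forecaster reasoned that the methoxy group would push electron density toward C3. The forecaster judged that C6 would be the electron-poor site of the aldehyde and O9 the electron-rich end. The forecaster expected that matching these sites would pair C3 with C6 and C7 with O9. The forecaster reasoned that paths 2 and 1 should therefore lie below paths 4 and 3. The forecaster thought that the methyl group on C6 would get no reward from the endo arrangement, and that exo would come in below endo in each pairing. The forecaster expected that the barriers would rise from exo to endo in the pairing with C3-C6 and then from exo to endo in the pairing with C7-C6.

Energies are given in electronic energy at ωB97M-V/def2-TZVP//B3LYP-D3(BJ)/def2-SVP in the gas phase, unless something else is named, and a barrier is counted from the separated molecules. On the order of the barriers, the blind forecast that the barriers would rise in the order path 2, path 1, path 4 and path 3 does not hold: in rising order of the barrier in electronic energy above the separated molecules at ωB97M-V/def2-TZVP//B3LYP-D3(BJ)/def2-SVP in the gas phase: path 1, 20.2 kcal/mol; path 2, 23.2 kcal/mol; path 3, 26.7 kcal/mol; path 4, 28.3 kcal/mol.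

Next, the transition states themselves. For the progress of each bond, the bond orders are of Wiberg's kind, in the IAO basis, at B3LYP-D3(BJ)/def2-SVP.

Path 4 shows 2.06 Å for C7-C6 and 1.95 Å for C3-O9 at the transition state of path 4. Here C7-C6 stands at 47% of its change in bond order, and C3-O9 stands at 42% of its change in bond order. The transition state of path 4 is central.

On path 3 the optimised structure has 2.04 Å for C7-C6 and 2.00 Å for C3-O9 at the transition state of path 3. Here C7-C6 stands at 48% of its change in bond order, and C3-O9 stands at 39% of its change in bond order. The transition state of path 3 is central.

Path 2 shows 2.04 Å for C3-C6 and 2.04 Å for C7-O9 at the transition state of path 2. Here C3-C6 stands at 49% of its change in bond order, and C7-O9 stands at 32% of its change in bond order. The transition state of path 2 is central.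

Path 1, finally, has 2.00 Å for C3-C6 and 2.09 Å for C7-O9 at the transition state of path 1. Here C3-C6 stands at 51% of its change in bond order, and C7-O9 stands at 29% of its change in bond order. At the transition state of path 1, C3-C6 is further along than C7-O9, and the transition state of path 1 is early.

Now the two paths that share the pairing with C3-C6. Path 1 is favoured over path 2, of the paths computed, and the barrier in electronic energy above the separated molecules at ωB97M-V/def2-TZVP//B3LYP-D3(BJ)/def2-SVP in the gas phase of path 2 lies 3.0 kcal/mol above that of path 1.

Then the other pairing, set against path 1. The barrier in electronic energy above the separated molecules at ωB97M-V/def2-TZVP//B3LYP-D3(BJ)/def2-SVP in the gas phase of path 3 lies 6.5 kcal/mol above that of path 1. Likewise, the barrier in electronic energy above the separated molecules at ωB97M-V/def2-TZVP//B3LYP-D3(BJ)/def2-SVP in the gas phase of path 4 lies 8.1 kcal/mol above that of path 1. The four paths span a range of 8.1 kcal/mol between the lowest and the highest value of the barrier in electronic energy above the separated molecules at ωB97M-V/def2-TZVP//B3LYP-D3(BJ)/def2-SVP in the gas phase in the series.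

Worth keeping beside these are the barriers at the level of the geometries. Path 4 has a barrier of 23.1 kcal/mol in electronic energy above the separated molecules at B3LYP-D3(BJ)/def2-SVP in the gas phase on path 4. Path 3 has a barrier of 21.7 kcal/mol in electronic energy above the separated molecules at B3LYP-D3(BJ)/def2-SVP in the gas phase on path 3. Path 2 has a barrier of 18.6 kcal/mol in electronic energy above the separated molecules at B3LYP-D3(BJ)/def2-SVP in the gas phase on path 2. Path 1 has a barrier of 15.8 kcal/mol in electronic energy above the separated molecules at B3LYP-D3(BJ)/def2-SVP in the gas phase on path 1.

Now the reaction energies of the four products. In rising order of the reaction energy in electronic energy between the separate, relaxed molecules of the two sides at ωB97M-V/def2-TZVP//B3LYP-D3(BJ)/def2-SVP in the gas phase: path 2, -29.5 kcal/mol; path 1, -27.0 kcal/mol; path 4, -22.3 kcal/mol, and path 3, -22.2 kcal/mol, about the same.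

Does the reaction energy go along with the barrier here?

Among the four paths, in four of the five pairs that differ in both, the lower barrier in electronic energy above the separated molecules at ωB97M-V/def2-TZVP//B3LYP-D3(BJ)/def2-SVP in the gas phase goes with the lower reaction energy between the separate, relaxed molecules of the two sides, in the other one with the higher; in one further pair the barrier differs though the reaction energy does not.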